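`CC[C:5]([CH:9]=[CH2:6])=[CH2:1].CO/[CH:8]=[CH:2]/C#N`

Look at the ring of six atoms in which the bonds change, C1, C5, C9, C6, C2 and C8, as they stand in `CC[C:5]([CH:9]=[CH2:6])=[CH2:1].CO/[CH:8]=[CH:2]/C#N>>CC[C:5]1=[CH:9][CH2:6][C@H:2](C#N)[C@@H:8](OC)[CH2:1]1`. As drawn, from left to right, this step is a Diels-Alder reaction. What can you read off the drawing? C5 carries the ethyl group, C8 carries the methoxy group and C2 carries the cyano group. Two bonds form, and they are C6-C2 and C1-C8. C6-C9, C5-C1 and C2-C8 each drop to a single bond, and C9-C5 rises to a double bond. The transition state in the calculation is exo, with the cyano group as the reference group.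

So how high is the barrier of this one saddle point? And how far does the number move when you change the kind of energy, the level or the medium? Fix your terms before you answer: here the level is ωB97M-V/def2-TZVP//B3LYP-D3(BJ)/def2-SVP in the gas phase, energies are told in electronic energy and a barrier is measured from the separated molecules, save where something else is named. On that footing, the calculation arrives at a 25.4 kcal/mol barrier in electronic energy above the separated molecules at ωB97M-V/def2-TZVP//B3LYP-D3(BJ)/def2-SVP in the gas phase.

Now walk through the kinds of energy. Zero-point energy is the vibrational energy that a molecule keeps even in its lowest state. Count it in and you reach a 26.5 kcal/mol barrier in electronic energy with zero-point energy above the separated molecules at ωB97M-V/def2-TZVP//B3LYP-D3(BJ)/def2-SVP in the gas phase. What about enthalpy? There you find a 25.9 kcal/mol barrier in enthalpy above the separated molecules at ωB97M-V/def2-TZVP//B3LYP-D3(BJ)/def2-SVP in the gas phase. Next comes free energy, and the calculation places the saddle point at a 39.4 kcal/mol barrier in free energy (harmonic, 1 atm) above the separated molecules at ωB97M-V/def2-TZVP//B3LYP-D3(BJ)/def2-SVP in the gas phase. Treat the low modes differently and you have a 40.1 kcal/mol barrier in free energy (low modes after Grimme, 1 atm) above the separated molecules at ωB97M-V/def2-TZVP//B3LYP-D3(BJ)/def2-SVP in the gas phase. And the standard state? Here you meet a 37.5 kcal/mol barrier in free energy (harmonic, 1 M) above the separated molecules at ωB97M-V/def2-TZVP//B3LYP-D3(BJ)/def2-SVP in the gas phase. Both changes applied, you read a 38.3 kcal/mol barrier in free energy (low modes after Grimme, 1 M) above the separated molecules at ωB97M-V/def2-TZVP//B3LYP-D3(BJ)/def2-SVP in the gas phase. Set beside the bare electronic energy, going from electronic energy to free energy (harmonic, 1 M) at B3LYP-D3(BJ)/def2-SVP in the gas phase raises the barrier, counted from the separated molecules, by 12.1 kcal/mol.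

Now keep the structures and swap the level. Level after level on the same structures (the saddle point and the minima on both sides, from B3LYP-D3(BJ)/def2-SVP), the barrier in electronic energy above the separated molecules in the gas phase reads 19.3 kcal/mol at B3LYP-D3(BJ)/def2-SVP, 22.6 kcal/mol at M06-2X/6-311+G(d,p), 17.3 kcal/mol at PBE0-D3(BJ)/def2-SVP, 22.9 kcal/mol at ωB97X-D/def2-SVP and 25.4 kcal/mol at ωB97M-V/def2-TZVP. How does each one stand against the level of the geometries? With B3LYP-D3(BJ)/def2-SVP as the reference, M06-2X/6-311+G(d,p)//B3LYP-D3(BJ)/def2-SVP gives a barrier, counted from the separated molecules, that is 3.3 kcal/mol higher, in electronic energy in the gas phase. Next, with B3LYP-D3(BJ)/def2-SVP as the reference, PBE0-D3(BJ)/def2-SVP//B3LYP-D3(BJ)/def2-SVP gives a barrier, counted from the separated molecules, that is 2.0 kcal/mol lower, in electronic energy in the gas phase. Then, with B3LYP-D3(BJ)/def2-SVP as the reference, ωB97X-D/def2-SVP//B3LYP-D3(BJ)/def2-SVP gives a barrier, counted from the separated molecules, that is 3.6 kcal/mol higher, in electronic energy in the gas phase.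

Last come the continuum solvents. Going from the gas phase to a conductor-like polarizable continuum model of acetonitrile at B3LYP-D3(BJ)/def2-SVP, in electronic energy, raises the barrier, counted from the separated molecules, by 1.2 kcal/mol. For the second model of that solvent, going from the gas phase to the SMD (solvation model based on density) continuum model of acetonitrile at B3LYP-D3(BJ)/def2-SVP, in electronic energy, moves the barrier, counted from the separated molecules, by 0.8 kcal/mol: the two values count as about the same. For the other solvent, going from the gas phase to a conductor-like polarizable continuum model of toluene at B3LYP-D3(BJ)/def2-SVP, in electronic energy, moves the barrier, counted from the separated molecules, by 0.7 kcal/mol: the two values count as about the same. With its second model, going from the gas phase to the SMD (solvation model based on density) continuum model of toluene at B3LYP-D3(BJ)/def2-SVP, in electronic energy, moves the barrier, counted from the separated molecules, by 0.8 kcal/mol: the two values count as about the same.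

Where does the step lead? The step shows a reaction energy that comes to -29.6 kcal/mol in electronic energy between the minima at the two ends of the path at B3LYP-D3(BJ)/def2-SVP in the gas phase. It also shows a reaction energy that comes to -33.7 kcal/mol in electronic energy between the minima at the two ends of the path at ωB97M-V/def2-TZVP//B3LYP-D3(BJ)/def2-SVP in the gas phase.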